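Student: If I know the median barrier of a class of reactions, how far can I trust it for one particular member?

Tutor: How far can a class's median stand in for one of its members? The honest way to find out is to take one case, look at it closely, and only then hold the class beside it.

Start with the drawings. The reactant is `Cc1oc(N)cc1N`, a ring of five atoms made of one oxygen and four carbons. Written with labels it is `C[c:6]1o[c:8](N)[cH:1][c:5]1N`. C6 carries the methyl group, C8 and C5 each carry an amino group, and C1 carries a hydrogen. C6 and C8 are the two carbons next to the ring oxygen, and in the reactant they are not bonded to one another. The product is `C[C@:6]12O[C@@:8]1(N)[CH:1]=[C:5]2N`. Here the new bond C8-C6 forms across the ring. With the oxygen that already bridges them, C6 and C8 now close a ring of three atoms, and with C1 and C5 they close a ring of four. In the product drawing one double bond remains, between C5 and C1. At the transition state the reacting atoms C6 and C8 form a ring of three atoms with the bridging oxygen.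

How high is the climb to that bicyclic product? A word on conventions: what follows is electronic energy at ωB97M-V/def2-TZVP on geometries from B3LYP-D3(BJ)/def2-SVP in the gas phase wherever nothing else is named, with each barrier counted from the minimum at the reactant end of the path. For this reaction the calculation finds a barrier of 75.6 kcal/mol in electronic energy above the minimum at the reactant end of the path at ωB97M-V/def2-TZVP//B3LYP-D3(BJ)/def2-SVP in the gas phase. The product end of the path lies at a reaction energy of 56.0 kcal/mol in electronic energy between the minima at the two ends of the path at ωB97M-V/def2-TZVP//B3LYP-D3(BJ)/def2-SVP in the gas phase. As for where the saddle point sits on the path, the transition state is early.

Now the class. What makes these reactions one class, and over which of them are its numbers counted?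

The members of the class share this much: C8-C6 forms, and C8-C1 and C5-C1 and C6-C5 change their bond order, from one reactant molecule, in the RGD1 data set, computed anew at B3LYP-D3(BJ)/def2-SVP. Nothing else is shared by rule. The numbers of the class are counted over the 39 reactions of this class from the RGD1 data set that we have computed anew, each with a path of our own that joins its two ends.

The anchor is a median barrier of the class of 86.2 kcal/mol in electronic energy above the minimum at the reactant end of the path. The spread around it is marked by a 10th-percentile barrier of the class of 75.5 kcal/mol and a 90th-percentile barrier of the class of 91.3 kcal/mol. The class also has a median reaction energy of the class of 57.2 kcal/mol in electronic energy.

What does the card say for our case when our case is taken out of the count? In the comparison, the class card's estimate of 86.3 kcal/mol for the barrier in electronic energy above the minimum at the reactant end of the path at ωB97M-V/def2-TZVP//B3LYP-D3(BJ)/def2-SVP in the gas phase, made without this reaction, came out 10.7 kcal/mol too high. How good is such an estimate across the class? The count gives a mean absolute error of 5.7 kcal/mol for the card's own estimate of the barrier in electronic energy (the median of the other members), each member left out in turn.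

The same test can be made on geometry, for the one bond that forms. The class shows a median C8-C6 length of 1.86 Å at the transition states of the class and a 10th-percentile C8-C6 length of 1.82 Å. The optimised saddle point of this reaction has a C8-C6 distance of 1.83 Å at the transition state. Held against that value, the class card's estimate of 1.86 Å for C8-C6 at the transition state, made without this reaction, came out 0.03 Å too long.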